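Notes to self on the ring closure of `C/[CH:5]=[C:2](N)/[C:1](N)=[CH:7]\N`. One bond has to be made: C7-C5 forms, joining the two ends of the four-carbon chain. Nothing is broken outright. In the drawn structures C1-C7 drops to a single bond, C2-C5 drops to a single bond, and C1-C2, the link in the middle, rises to a double bond. The product is `C[CH:5]1[C:2](N)=[C:1](N)[CH:7]1N`. Whole thing in one line: `C/[CH:5]=[C:2](N)/[C:1](N)=[CH:7]\N>>C[CH:5]1[C:2](N)=[C:1](N)[CH:7]1N`.

Who carries what. C5 bears the methyl group, C7 bears an amino group, and C1 and C2 each bear an amino group as well. All four substituents are still on their carbons in the product. At the saddle point the reacting atoms C5, C2, C1 and C7 form a ring of four atoms.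

The saddle point and the minima on both sides were optimised at B3LYP-D3(BJ)/def2-SVP; every other level below is a single point on those geometries. Convention for these notes: energies are given in electronic energy at B3LYP-D3(BJ)/def2-SVP in the gas phase, unless something else is named, and a barrier is counted from the minimum at the reactant end of the path.

Questions I want answered. How high is the climb at the geometry's own level? How much of it is the dispersion term? And how much does the number move when the level changes?

For the climb, the calculation gives a barrier of 42.0 kcal/mol in electronic energy above the minimum at the reactant end of the path at B3LYP-D3(BJ)/def2-SVP in the gas phase. For the other end of the path it gives a reaction energy in electronic energy between the minima at the two ends of the path at B3LYP-D3(BJ)/def2-SVP in the gas phase that comes to 9.4 kcal/mol.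

Now the same level with the dispersion term switched off. The calculation gives a barrier of 42.5 kcal/mol in electronic energy above the minimum at the reactant end of the path at B3LYP/def2-SVP//B3LYP-D3(BJ)/def2-SVP in the gas phase. On the correction itself: at B3LYP-D3(BJ)/def2-SVP, in electronic energy, the D3(BJ) dispersion term moves the barrier, counted from the minimum at the reactant end of the path, by 0.5 kcal/mol, which counts as about the same. The reaction energy here is a reaction energy in electronic energy between the minima at the two ends of the path at B3LYP/def2-SVP//B3LYP-D3(BJ)/def2-SVP in the gas phase that comes to 9.3 kcal/mol.

Next M06-2X/def2-TZVP. The calculation gives a barrier of 45.2 kcal/mol in electronic energy above the minimum at the reactant end of the path at M06-2X/def2-TZVP//B3LYP-D3(BJ)/def2-SVP in the gas phase. Against the starting level, going from B3LYP-D3(BJ)/def2-SVP to M06-2X/def2-TZVP//B3LYP-D3(BJ)/def2-SVP, in electronic energy in the gas phase, raises the barrier, counted from the minimum at the reactant end of the path, by 3.2 kcal/mol. With it comes a reaction energy in electronic energy between the minima at the two ends of the path at M06-2X/def2-TZVP//B3LYP-D3(BJ)/def2-SVP in the gas phase that comes to 7.2 kcal/mol.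

Then ωB97M-V/def2-TZVP. For the two ends of the path the calculation gives a reaction energy in electronic energy between the minima at the two ends of the path at ωB97M-V/def2-TZVP//B3LYP-D3(BJ)/def2-SVP in the gas phase that comes to 5.1 kcal/mol. For the climb it gives a barrier of 43.9 kcal/mol in electronic energy above the minimum at the reactant end of the path at ωB97M-V/def2-TZVP//B3LYP-D3(BJ)/def2-SVP in the gas phase. Against the starting level, going from B3LYP-D3(BJ)/def2-SVP to ωB97M-V/def2-TZVP//B3LYP-D3(BJ)/def2-SVP, in electronic energy in the gas phase, raises the barrier, counted from the minimum at the reactant end of the path, by 1.9 kcal/mol.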